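Start with the groups on the reacting atoms in this reaction: `C/[N+:6]([O-:2])=[CH:3]/C#N.CCN(C)[C:4]#[N:5]>>CCN(C)[C:4]1=[N:5][C@H:3](C#N)[N:6](C)[O:2]1`. The step drawn here, read from left to right, is a 1,3-dipolar cycloaddition of a nitrone to a nitrile.

The nitrone brings three atoms to the reaction. C3 carries one hydrogen and a cyano group, and it is doubly bonded to N6. N6 carries a methyl group and a formal positive charge. O2, attached to N6, carries the formal negative charge. The cyano group therefore stands directly on the carbon end of this three-atom unit, and the methyl group on its central nitrogen.

The nitrile brings two atoms. C4 is triply bonded to N5, and N5 is the terminal atom of the molecule, with nothing else attached. The other substituent on C4 is a nitrogen bearing one ethyl group and one methyl group, with no hydrogen on it. That nitrogen is joined to C4 by a single bond on both sides of the arrow.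

Reading across the arrow, two bonds form. C3-N5 joins the carbon end of the nitrone to the nitrile nitrogen, and O2-C4 joins the nitrone oxygen to the nitrile carbon. In the same step, C3-N6 drops to a single bond and N5-C4 drops from a triple to a double bond.

The product is a neutral ring made of O2, N6, C3, N5 and C4. C3 is now a stereocentre bearing its hydrogen and cyano group, and C4 now bears O2 and the amine nitrogen beside its double bond to N5.

Gas phase, electronic energies, barriers from the separated molecules; the geometries come from B3LYP-D3(BJ)/def2-SVP. Between B3LYP-D3(BJ)/def2-SVP and ωB97M-V/def2-TZVP this step's barrier moves by +3.2 kcal/mol: from 9.7 kcal/mol to 12.9 kcal/mol. For that change the class's median is +3.2 kcal/mol over 36 steps computed alike; eight of ten lie between +1.3 kcal/mol and +4.0 kcal/mol; this step lies inside that span. For a next step of this class computed alike: add the class's median to the barrier at B3LYP-D3(BJ)/def2-SVP and allow for 1.9 kcal/mol: in eight of ten or more of these steps the sum lay that near the barrier at ωB97M-V/def2-TZVP. For this step too the sum came within the allowance: 12.9 kcal/mol, 0.0 kcal/mol from its barrier at ωB97M-V/def2-TZVP; with nothing added the two barriers lie 3.2 kcal/mol apart; this step is itself among the 36 steps counted.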